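Looking at `C[C:8]1(C)NC(O)(O)[C:4]1=O.[OH2:6]>>C[CH:8](C)NC(O)(O)[C:4](=O)[OH:6]`, the forecaster thought at once of water adding across a ring bond. As drawn, the ring of `C[C:8]1(C)NC(O)(O)[C:4]1=O` has four atoms: the ketone carbon C4, the carbon C8 with its two methyl groups, the nitrogen, and the carbon that carries two hydroxyl groups. C8-C4 breaks, C4-O6 forms, O6-H6 breaks and C8-H6 forms. The product `C[CH:8](C)NC(O)(O)[C:4](=O)[OH:6]` is an open chain, with C4 in a carboxylic acid group and C8 carrying the new hydrogen. The reacting atoms form a ring of four atoms at the saddle point.

On the barrier, the forecaster reasoned that a proton would have to move from oxygen to a carbon with developing carbanion character. It reasoned that the four-centre arrangement would give poor overlap both for the attack at the carbonyl carbon and for the hydrogen shift. The forecaster judged the carbonyl carbon to be electrophilic, and it thought that the neighbouring diol carbon would add to that somewhat. The carbon with two methyl groups was expected to be a poor acceptor for the proton, and the nitrogen on it was expected to help only weakly. Opening the small ring was expected to help the reaction along, but the forecaster thought that this help would not make up for the awkward hydrogen shift. With one water molecule only and no second one to relay the proton, the forecaster expected a very costly step.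

On the geometry, the forecaster pictured the hydrogen transfer as roughly midway, and both bonds to H6 were expected to be stretched accordingly. Overall the forecaster guessed a saddle point about midway between complex and product.

Now the calculation, names first: partner A is `[OH2:6]`, which bears O6 and H6, and partner B is `C[C:8]1(C)NC(O)(O)[C:4]1=O`, which bears C4 and C8. I start with the hydrogen, which sits between O6 and C8. The optimised saddle point has C8-H6 at 1.54 Å at the transition state, against C8-H6 at 1.10 Å at the product end of the path. On that length: the blind forecast of 1.45 Å for C8-H6 at the transition state is 0.09 Å shorter than the calculated value and counts as a hit. The water bond to the same hydrogen starts with O6-H6 at 0.97 Å at the reactant end of the path and the saddle point shows O6-H6 at 1.18 Å at the transition state. The forecast of 1.25 Å for O6-H6 is 0.07 Å longer than the calculated value and counts as a hit. The two heavy-atom bonds of the four-atom ring come out as C4-O6 at 1.76 Å and C8-C4 at 2.07 Å. The vibration along the path is a single imaginary frequency of 1577i cm-1. In it, C8-H6 makes up 55% of the stretching of the four forming and breaking bonds in the imaginary mode, and O6-H6 makes up 44% of the stretching of the four forming and breaking bonds in the imaginary mode.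

How far has each bond come? A note on terms for later: by bond order is meant the Wiberg bond order in the IAO basis, by charge the IAO charge, at B3LYP-D3(BJ)/def2-SVP. For the ring bond, C8-C4 stands at 62% of its change in bond order at the transition state, while C8-H6 stands at 29% of its change in bond order. For the pair at O6, C4-O6 stands at 44% of its change in bond order, and O6-H6 stands at 49% of its change in bond order. Over the whole set, the four forming and breaking bonds have made 46% of their change in bond order on average. As to where the saddle point lies, the blind forecast that the transition state would be central holds: the saddle point is central.

Charge flow between the molecules is worth noting too: partner A has given up 0.09 e of charge at the transition state. At C8 the calculation has C8 with a charge of 0.10 e at the reactant end of the path and C8 with a charge of -0.05 e at the transition state.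

Then the energies. Convention for these notes: the level is ωB97M-V/def2-TZVP//B3LYP-D3(BJ)/def2-SVP in the gas phase and the energies are given in electronic energy, unless something else is named; a barrier is counted from the complex of the two partners. Splitting the saddle point into its two pieces, bending water costs 17.8 kcal/mol of electronic energy to distort partner A into its transition-state shape at B3LYP-D3(BJ)/def2-SVP in the gas phase. Opening the ring compound costs 39.4 kcal/mol of electronic energy to distort partner B into its transition-state shape at B3LYP-D3(BJ)/def2-SVP in the gas phase. Set against these is an electronic interaction energy of -11.5 kcal/mol between the two distorted partners at the transition state at B3LYP-D3(BJ)/def2-SVP in the gas phase. The end points of the path are linked by a reaction energy in electronic energy between the minima at the two ends of the path at ωB97M-V/def2-TZVP//B3LYP-D3(BJ)/def2-SVP in the gas phase that comes to -20.9 kcal/mol. For the climb itself, a check with another functional yields a 65.6 kcal/mol barrier in electronic energy above the complex of the two partners at M06-2X/def2-TZVP//B3LYP-D3(BJ)/def2-SVP in the gas phase. The value to remember is a 66.2 kcal/mol barrier in electronic energy above the complex of the two partners at ωB97M-V/def2-TZVP//B3LYP-D3(BJ)/def2-SVP in the gas phase. Set beside that number, the blind forecast of 58.0 kcal/mol for the barrier in electronic energy above the complex of the two partners at ωB97M-V/def2-TZVP//B3LYP-D3(BJ)/def2-SVP in the gas phase lies 8.2 kcal/mol under the calculated value.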